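In `CC[C:1](/[CH:8]=[N:6]/c1ccc(OC)cc1)=[N+:7]=[N-:5]>>CC[c:1]1[cH:8][n:6](-c2ccc(OC)cc2)[n:5][n:7]1`, an ethyl group and a diazo group sit on C1, a hydrogen sits on C8, and a para-methoxyphenyl group sits on N6. As drawn, from left to right, this step is a ring closure of an alpha-diazoimine to a 1,2,3-triazole. The reactant is an open chain at its reacting atoms: C1 is joined by a single bond to the imine carbon C8, and C8 is joined by a double bond to the imine nitrogen N6. The diazo group on C1 has a double bond from C1 to N7 and a double bond from N7 to the terminal N5. The drawing places a formal positive charge on N7 and a formal negative charge on N5, and N5 carries no substituent. The methoxy group stands para to N6 on the benzene ring. One bond forms in this step: N6-N5, between the imine nitrogen and the terminal diazo nitrogen. C8-C1 rises to a double bond, N6-C8 drops to a single bond, and the carbon-nitrogen double bond of the diazo group becomes a single bond. The product carries a new five-membered ring closed by N6-N5, and its drawing has no formal charges. N6 now bears the para-methoxyphenyl group and is bonded to C8 and N5, C8 bears its hydrogen, and C1 bears the ethyl group and is bonded to N7. One level throughout, B3LYP-D3(BJ)/def2-SVP, geometries and harmonic frequencies included; 298.15 K, an ideal gas at 1 atm; in this class one molecule passes through the saddle point; each barrier is taken from the minimum at the reactant end of the path. To reach a free energy of activation the electronic barrier is corrected for zero-point energy, for thermal enthalpy and, through minus the temperature times its change, for entropy. This step shows 6.8 kcal/mol as electronic barrier and 7.3 kcal/mol in free energy, hence a correction of +0.5 kcal/mol. One molecule keeps its translation and nearly all its rotation: the entropy term alone comes to +1.4 kcal/mol. The median of the corrections over 39 counted steps of this class is +0.8 kcal/mol; between +0.2 kcal/mol and +1.1 kcal/mol lie four of five; the step told here lies inside that range. An estimate for a further step of the class: its electronic barrier and 0.8 kcal/mol on top, give or take 0.6 kcal/mol; at least four counted steps in five bear that out. On this step the rule predicts 7.6 kcal/mol, the calculation finds 7.3 kcal/mol, 0.3 kcal/mol away, inside the margin.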